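`COC(=O)[C:9]1=[C:5](C(F)(F)F)[N:2](C)[C:7](=[O:6])[C:8]1=O>>COC(=O)[C:9](/[C:5](C(F)(F)F)=[N:2]/C)=[C:8]=O.[C-:7]#[O+:6]`

`COC(=O)[C:9]1=[C:5](c2cc(F)cc(F)c2)[N:2](C)[C:7](=[O:6])[C:8]1=[O:10]>>COC(=O)[C:9](/[C:5](c1cc(F)cc(F)c1)=[N:2]/C)=[C:8]=[O:10].[C-:7]#[O+:6]`

Each of the two reactions drawn here, read from left to right, is a loss of carbon monoxide from a pyrrole-2,3-dione to an imidoylketene.

The single change between the two structures is the group on C5: the trifluoromethyl member carries a trifluoromethyl group there, and the 3,5-difluorophenyl member carries a 3,5-difluorophenyl ring, bonded to C5 through one of its carbons. Each reactant is built on a five-membered ring of one nitrogen and four carbons. Going round that ring, N2 carries a methyl group and is bonded to C5 and to the carbonyl carbon C7, which bears O6. C7 is bonded to C8, another carbonyl carbon, and C8 is bonded to C9. C9 is joined to C5 by a double bond and carries a methyl ester group. In both members two ring bonds break, N2-C7 and C7-C8, and no new bond forms between atoms that were apart. C7 departs with O6 as carbon monoxide, C7-O6 rises to a triple bond, and the ring opens to a chain. N2-C5 rises to a double bond, and N2 becomes an imine nitrogen that keeps its methyl group. C9-C5 drops to a single bond. C8-C9 rises to a double bond, and C9, C8 and the oxygen on C8 form the ketene unit of the second product. The changed group sits on C5, which keeps all its neighbours and is directly bonded to N2, one end of the breaking N2-C7 bond.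

No lower barrier is named where the two lie within 1.0 kcal/mol; for either member a barrier is the height above the reactant at its lowest located minimum; both levels are asked on one set of geometries, optimised at B3LYP-D3(BJ)/def2-SVP; all barriers here are electronic energies in the gas phase.

For the trifluoromethyl member the barrier at B3LYP/def2-SVP is 43.8 kcal/mol, for the 3,5-difluorophenyl member it is 45.6 kcal/mol: the trifluoromethyl member has the lower one, by 1.8 kcal/mol.

At B3LYP-D3(BJ)/def2-SVP the calculation gives 43.3 kcal/mol for the trifluoromethyl member and 44.7 kcal/mol for the 3,5-difluorophenyl member; between the two lies a gap of 1.4 kcal/mol, the trifluoromethyl member being the lower.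

The barriers move by -0.5 kcal/mol for the trifluoromethyl member and by -0.9 kcal/mol for the 3,5-difluorophenyl member between B3LYP/def2-SVP and B3LYP-D3(BJ)/def2-SVP; the gap between the two, counted as the 3,5-difluorophenyl member's barrier less the trifluoromethyl member's, changes from +1.8 kcal/mol to +1.4 kcal/mol, by 0.4 kcal/mol.

For the 202 pairs counted in this class, which 139 reactions make up, 0.6 kcal/mol is the median size of a barrier's move and 0.2 kcal/mol that of a gap's; eight of ten gaps move by 0.3 kcal/mol or less; where the gap is called at B3LYP/def2-SVP, in 143 pairs, the order holds at B3LYP-D3(BJ)/def2-SVP in 136, turns in none and is too close to call in 7; the count holds this pair too.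

With a further pair of the class in view, take the gap at B3LYP/def2-SVP as the estimate of the gap at B3LYP-D3(BJ)/def2-SVP, usually to within 0.3 kcal/mol; against a gap's 0.2 kcal/mol, a barrier's own median move is 0.6 kcal/mol: twice as much or more; these numbers leave aside how near either level comes to the truth.

For this pair the gap's move is 0.4 kcal/mol: beyond the 0.3 kcal/mol of eight in ten; the trifluoromethyl member has the lower barrier at B3LYP/def2-SVP and at B3LYP-D3(BJ)/def2-SVP alike: the order holds.

How often such an estimate holds was counted on some computed cases of the class; for further cases it may hold less often.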